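`CC(C)[C:4](=[CH2:5])[CH2:2][S@@:3](C)=[O:8]`

An isopropyl group sits on C4 and a methyl group on S3, and these are the only groups beyond the reacting atoms in the step as drawn: `CC(C)[C:4](=[CH2:5])[CH2:2][S@@:3](C)=[O:8]>>CC(C)[C:4]([CH2:5][O:8][S:3]C)=[CH2:2]`. The step drawn here, read from left to right, is a [2,3]-sigmatropic rearrangement of an allylic sulfoxide or selenoxide (the Mislow-Evans type).

What is the reactant? It is a sulfoxide on an allyl frame. S3 bears the methyl group, the methylene carbon C2 and O8, drawn with a double bond to sulfur, and the structure marks S3 as a stereocentre. C2 is joined to C4, the alkene carbon that also holds the isopropyl group. C5 is the terminal methylene carbon of the C5-C4 double bond. The two ends of the allyl unit, C2 and C5, therefore bear hydrogens alone, and the isopropyl group stands on its central carbon.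

Which bonds change? One bond forms and one breaks: the new C5-O8 bond forms, and C2-S3 breaks. Three further bonds change their order in the same step. C4-C2 rises to a double bond, C5-C4 drops to a single bond, and S3-O8 drops to a single bond. At the saddle point the reacting atoms C2, S3, O8, C5 and C4 form a ring of five atoms. The bonds to the isopropyl group and to the methyl group stand outside the list of changes.

What is new in the product, `[CH2:2]=[C:4]([CH2:5][O:8][S:3]C)C(C)C`? It has an open chain running from C5 through O8 to S3, and S3 now bears two single bonds, one to O8 and one to its methyl group. C2 is the new methylene end of the double bond at C4. The product structure marks no stereocentre.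

Geometries from B3LYP-D3(BJ)/def2-SVP; on them electronic energies in the gas phase, barriers from the reactant at its lowest located minimum. Between M06-2X/def2-TZVP and ωB97M-V/def2-TZVP this step's barrier moves by +0.9 kcal/mol: from 27.3 kcal/mol to 28.2 kcal/mol. That move has a median of +0.4 kcal/mol in its class (63 steps computed alike) and runs from -0.3 kcal/mol to +1.0 kcal/mol in eight of ten: this step lies inside that span. Between M06-2X/def2-TZVP and ωB97M-V/def2-TZVP the class's median move is small, +0.4 kcal/mol: on a next step of this class computed alike it is the allowance that counts: 0.7 kcal/mol around the barrier at M06-2X/def2-TZVP with the median added, as in eight of ten or more of these steps. This step's own sum, 27.7 kcal/mol, misses its barrier at ωB97M-V/def2-TZVP by 0.5 kcal/mol: within the allowance; with nothing added the two barriers lie 0.9 kcal/mol apart; this step is one of the 63 steps counted.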